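One case repays a close reading, beginning with the structures as drawn. In the nitrone `C1CC1[N+:8](=[CH2:3])[O-:5]`, the central atom N8 bears the formal positive charge and a cyclopropyl group. N8 is joined by a double bond to C3, an unsubstituted methylene carbon, and by a single bond to O5, which bears the formal negative charge. In the alkene `C[C:1](C(F)(F)F)=[CH2:7]`, the double bond links C7, a methylene end, to C1, which holds a methyl group and a trifluoromethyl group. C3 and C7 carry hydrogens alone; both groups of the alkene sit on C1, and the one group of the nitrone sits on N8, next to C3 and O5.

The step as drawn is `C1CC1[N+:8](=[CH2:3])[O-:5].C[C:1](C(F)(F)F)=[CH2:7]>>C[C@@:1]1(C(F)(F)F)[O:5][N:8](C2CC2)[CH2:3][CH2:7]1`. As drawn, from left to right, this step is a 1,3-dipolar cycloaddition of a nitrone to an alkene. Two bonds form, C3-C7 and O5-C1, and each joins one end of the nitrone to one end of the alkene. C3-N8 and C7-C1 drop to single bonds. The product `C[C@:1]1(C(F)(F)F)[CH2:7][CH2:3][N:8](C2CC2)[O:5]1` has a five-membered ring that runs C1, O5, N8, C3, C7 and back to C1, so the cyclopropyl group stays on the ring nitrogen N8, and C1 is now a ring carbon bearing the methyl group, the trifluoromethyl group and O5.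

Two things stay open in the drawing: the position of the transition state and its height. Energies are given in electronic energy at B3LYP-D3(BJ)/def2-SVP in the gas phase and a barrier is counted from the complex of the two partners, unless something else is named. Charges are IAO charges and bond orders are Wiberg bond orders in the IAO basis. The computed transition state has the exo shape, and its reacting atoms form a ring of five atoms. Endo and exo go by the alkene's methyl group here, and not by its trifluoromethyl group. The path has a single stage. Along that path the atoms to look at are C3 and C7 on one side and O5 and C1 on the other. Once 24% of the stretch of the path in which the bonds change lies behind, the electronic energy at B3LYP-D3(BJ)/def2-SVP in the gas phase has come to 8.1 kcal/mol above the complex of the two partners; C3-C7 measures 2.42 Å (bond order 0.16), O5-C1 measures 2.39 Å (0.12).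

Where does the transition state lie? 47% of the stretch of the path in which the bonds change lies before the transition state. The two forming bonds have made 39% of their change in bond order at the transition state, on average: by that measure (under 40% early, over 60% late) it is early; where it lies on the way, in per cent of the stretch, is another measure. How high does it stand? The computed path crosses the saddle point with a barrier that comes to 12.4 kcal/mol above the complex of the two partners, in electronic energy at B3LYP-D3(BJ)/def2-SVP in the gas phase. Beside it stands a barrier that comes to 16.4 kcal/mol above the complex of the two partners, in electronic energy at ωB97M-V/def2-TZVP//B3LYP-D3(BJ)/def2-SVP in the gas phase.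

C3-C7 and O5-C1 are again the bonds to read. Once 50% of the stretch of the path in which the bonds change lies behind, the electronic energy at B3LYP-D3(BJ)/def2-SVP in the gas phase has come to 12.2 kcal/mol above the complex of the two partners; C3-C7 measures 2.02 Å (bond order 0.52), O5-C1 measures 2.15 Å (0.34). The path goes on beyond the point at 50% of that stretch: the energy there is still 38.7 kcal/mol above the minimum at the product end of the path. The step has a reaction energy that comes to -26.5 kcal/mol between the minima at the two ends of the path, in electronic energy at B3LYP-D3(BJ)/def2-SVP in the gas phase.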